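How far apart do the two computed barriers of this step lie, and what do I allow for on a next step like it?

Start with the groups on the reacting atoms, which you can read off the drawing: `C=[C:9]=[C:5](O)/[N:3]=[C:4](/N)O>>C=[C:9]1[C:5](O)=[N:3][C:4]1(N)O`. A carbon-carbon bond forms, a carbon-nitrogen single bond becomes a double bond, a carbon-carbon double bond becomes a single bond and a carbon-nitrogen double bond becomes a single bond: this step and the other members of its class, steps that start from one molecule, taken from a public data set and computed anew, share this pattern of bonds. Membership goes by the changing bonds and by which of them share an atom, not by what else the molecule bears; the largest member has 10 non-hydrogen atoms.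

Let us take the reactant atom by atom. It is an open chain. At one end stands C4, which carries a hydroxyl group and an amino group and is joined to N3 by a double bond. N3 bears no hydrogen and links C4 to C5 through a single bond. C5 carries a hydroxyl group and is joined to C9 by a double bond. C9 bears no hydrogen and has a second double bond, to the methylene end of the chain.

In this step the new bond C4-C9 forms. C5-C9 drops to a single bond, C5-N3 rises to a double bond, and C4-N3 drops to a single bond. At the saddle point C4, C9, C5 and N3 make up a ring of four atoms.

The product is new in its four-membered ring. C4 now bears four single bonds, to the hydroxyl group, the amino group, N3 and C9. C9 has the methylene end as its one double bond, outside the ring, and C5 bears its hydroxyl group beside the double bond to N3.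

Electronic energies in the gas phase, barriers from the minimum at the reactant end of the path; both levels on geometries from B3LYP-D3(BJ)/def2-SVP. This step's barrier is 32.1 kcal/mol at B3LYP/def2-SVP and 31.8 kcal/mol at B3LYP-D3(BJ)/def2-SVP: it moves by -0.3 kcal/mol. Of its class 289 steps are computed alike: for them that move has a median of -0.3 kcal/mol, and eight of ten lie between -0.8 kcal/mol and +0.1 kcal/mol: this step lies inside that span. A small median move, -0.3 kcal/mol: the allowance is what to mind; what carries over to a next step computed alike is the barrier at B3LYP/def2-SVP plus the class's median, with an allowance of 0.5 kcal/mol, as an estimate of the barrier at B3LYP-D3(BJ)/def2-SVP: of the steps counted, eight of ten or more bear that out. With nothing added this step's barriers at B3LYP/def2-SVP and at B3LYP-D3(BJ)/def2-SVP lie 0.3 kcal/mol apart; adding the median gives 31.8 kcal/mol and leaves 0.0 kcal/mol: within the allowance. The 289 steps counted include this step.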